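Start with the two molecules as drawn. In `N#C[C:5]#[N+:9][O-:7]` the carbon C5 carries a cyano group and is triple-bonded to N9, which carries O7. N9 has a positive formal charge and O7 a negative one. In `CO/[CH:8]=[CH:1]/C#N` a double bond joins C8 and C1. C8 carries a methoxy group and C1 carries a cyano group.

Which atoms can join? C5 and O7 are the two ends of the three-atom unit, and C8 and C1 are the two ends of the double bond, so there are two ways to pair them. On the cyano-bearing carbon at carbon path, C5-C1 forms and O7-C8 forms, giving `CO[C@H:8]1[O:7][N:9]=[C:5](C#N)[C@@H:1]1C#N`. On the cyano-bearing carbon at oxygen path, C5-C8 forms and O7-C1 forms, giving `CO[C@@H:8]1[C:5](C#N)=[N:9][O:7][C@H:1]1C#N`. Each product is a five-membered ring, and in each C1-C8 drops to a single bond and C5-N9 drops to a double bond. The methoxy-bearing C8 is bonded to O7 in the one ring and to C5 in the other.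

Which pairing should come at the smaller cost? The forecaster reasoned that the cyano group on C5 would make that carbon the electrophilic end of the unit. It reasoned that the methoxy group on C8 would push electron density through the double bond onto C1. The forecaster thought that C1 would then be the nucleophilic alkene carbon and that C5 should seek it. It argued that a carbon bearing the methoxy group would be stabilized beside the ring oxygen. Bonding C5 to C8 would, to the forecaster, mean a mismatch at a carbon depleted by its own oxygen. The forecaster expected that the cyano-bearing carbon at carbon path would have the lower barrier, and it guessed a figure for the gap between the two barriers.

The level is ωB97M-V/def2-TZVP//B3LYP-D3(BJ)/def2-SVP in the gas phase and the energies are given in electronic energy, unless something else is named; a barrier is counted from the separated molecules. On the order of the two barriers, the blind forecast that the cyano-bearing carbon at carbon path would have the lower barrier holds: the barrier in electronic energy above the separated molecules at ωB97M-V/def2-TZVP//B3LYP-D3(BJ)/def2-SVP in the gas phase on the cyano-bearing carbon at oxygen path, 20.0 kcal/mol, is higher than that on the cyano-bearing carbon at carbon path, 14.0 kcal/mol. The blind forecast of 4.0 kcal/mol for the gap by which the cyano-bearing carbon at carbon path would lie below the other, both barriers taken in electronic energy above the separated molecules at ωB97M-V/def2-TZVP//B3LYP-D3(BJ)/def2-SVP in the gas phase, came out 2.0 kcal/mol too small, which counts as a hit.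

In the calculation, the barrier in electronic energy above the separated molecules at ωB97M-V/def2-TZVP//B3LYP-D3(BJ)/def2-SVP in the gas phase of the cyano-bearing carbon at oxygen path lies 6.0 kcal/mol above that of the cyano-bearing carbon at carbon path. The cyano-bearing carbon at carbon path is favoured over the cyano-bearing carbon at oxygen path, of the paths computed.

And the two products? The reaction energy in electronic energy between the separate, relaxed molecules of the two sides at ωB97M-V/def2-TZVP//B3LYP-D3(BJ)/def2-SVP in the gas phase on the cyano-bearing carbon at oxygen path, -37.2 kcal/mol, is higher than that on the cyano-bearing carbon at carbon path, -45.9 kcal/mol.

What do the two transition states look like? In both, the reacting atoms form a ring of five atoms. Charges are IAO charges and bond orders are Wiberg bond orders in the IAO basis, at B3LYP-D3(BJ)/def2-SVP. One saddle point shows C5-C1 at 2.21 Å and O7-C8 at 2.39 Å at the transition state of the cyano-bearing carbon at carbon path. The other shows C5-C8 at 2.09 Å and O7-C1 at 2.30 Å at the transition state of the cyano-bearing carbon at oxygen path. The transition state is early in both paths.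

How is charge spread over the reacting atoms? The alkene carbons come up for inspection here. One saddle point has -0.24 e on C1 at the transition state of the cyano-bearing carbon at carbon path and 0.15 e on C8. The other has -0.20 e on C1 at the transition state of the cyano-bearing carbon at oxygen path and 0.10 e on C8. Now the carbon end of the three-atom unit: the charge on C5 at the transition state of the cyano-bearing carbon at oxygen path, -0.03 e, is more negative than that at the transition state of the cyano-bearing carbon at carbon path, 0.01 e. Its oxygen end comes next: the charge on O7 at the transition state of the cyano-bearing carbon at oxygen path, -0.24 e, is more positive than that at the transition state of the cyano-bearing carbon at carbon path, -0.31 e.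

Does the charge on O7 at the transition state go along with the barrier?

In this pair the lower barrier in electronic energy above the separated molecules at ωB97M-V/def2-TZVP//B3LYP-D3(BJ)/def2-SVP in the gas phase goes with the more negative charge on O7 at the transition state.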